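Take the bonds that have to be made and broken, and read them off the labels in `CO[C:4]1=[N:2][C@H:7](C2OCCO2)[CH2:1]1>>CO[C:4](/[N:2]=[CH:7]/C1OCCO1)=[CH2:1]`. What goes? C1-C7 breaks. What is made? No new pair of atoms gets joined here; the change lies in bonds that are already there. C1-C4 rises to a double bond, N2-C7 rises to a double bond, and C4-N2 drops to a single bond. On the left you see a four-membered ring of C1, C4, N2 and C7. On the right you see an open chain running from C1 through C4 and N2 to C7. The methoxy group stays on C4, and the five-membered ring with its two oxygens stays on C7. The step drawn here, read from left to right, is a four-electron ring opening of a 1-azetine.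

The saddle point and the minima on both sides were optimised at B3LYP-D3(BJ)/def2-SVP, in the gas phase. Every other level here is a single point on those geometries. So you have two questions to put. How high is the barrier to this opening? And how far does that number differ from level to level?

Barriers are counted from the reactant at its lowest located minimum; unless something else is named they are given in electronic energy, in the gas phase, at B3LYP-D3(BJ)/def2-SVP. For the opening of the ring, the calculation gives a 38.1 kcal/mol barrier in electronic energy above the reactant at its lowest located minimum at B3LYP-D3(BJ)/def2-SVP in the gas phase. Now take the other levels, one at a time. Start with the level that shares the basis set of the optimisation: there you find a 37.3 kcal/mol barrier in electronic energy above the reactant at its lowest located minimum at B3LYP/def2-SVP//B3LYP-D3(BJ)/def2-SVP in the gas phase. Change both functional and basis set, and you meet a 39.9 kcal/mol barrier in electronic energy above the reactant at its lowest located minimum at PBE0-D3(BJ)/def2-TZVP//B3LYP-D3(BJ)/def2-SVP in the gas phase. Change them once again, and the opening comes to a 42.6 kcal/mol barrier in electronic energy above the reactant at its lowest located minimum at ωB97X-D/6-311+G(d,p)//B3LYP-D3(BJ)/def2-SVP in the gas phase.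

Now look at the two ends of the step. What lies between the ring on the left and the open chain on the right? Begin at the level of the optimisation, with a reaction energy in electronic energy between the separate, relaxed molecules of the two sides at B3LYP-D3(BJ)/def2-SVP in the gas phase that comes to 4.5 kcal/mol. Next you have a reaction energy in electronic energy between the separate, relaxed molecules of the two sides at B3LYP/def2-SVP//B3LYP-D3(BJ)/def2-SVP in the gas phase that comes to 4.0 kcal/mol. Then comes a reaction energy in electronic energy between the separate, relaxed molecules of the two sides at PBE0-D3(BJ)/def2-TZVP//B3LYP-D3(BJ)/def2-SVP in the gas phase that comes to 8.9 kcal/mol. The last of the four is a reaction energy in electronic energy between the separate, relaxed molecules of the two sides at ωB97X-D/6-311+G(d,p)//B3LYP-D3(BJ)/def2-SVP in the gas phase that comes to 10.0 kcal/mol.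

Back to the barrier, and to the shifts, level by level in the same order. What does the dispersion term do? At B3LYP-D3(BJ)/def2-SVP, in electronic energy, the D3(BJ) dispersion term moves the barrier, counted from the reactant at its lowest located minimum, by 0.7 kcal/mol, which counts as about the same. And the next level? In electronic energy in the gas phase, the change from B3LYP-D3(BJ)/def2-SVP to PBE0-D3(BJ)/def2-TZVP//B3LYP-D3(BJ)/def2-SVP raises the barrier, counted from the reactant at its lowest located minimum, by 1.9 kcal/mol. And the remaining one? In electronic energy in the gas phase, the change from B3LYP-D3(BJ)/def2-SVP to ωB97X-D/6-311+G(d,p)//B3LYP-D3(BJ)/def2-SVP raises the barrier, counted from the reactant at its lowest located minimum, by 4.5 kcal/mol.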